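Reading the drawn structures: `[CH2:7]=[S+:5][O-:3]` is a three-atom chain of methylene carbon C7, sulfur S5 and oxygen O3, with a formal positive charge on S5 and a formal negative charge on O3. The alkyne `C[C:4]#[C:1]C(F)(F)F` has two different ends: C4 carries a methyl group and C1 carries a trifluoromethyl group.

Each end of the chain has to find one alkyne carbon, and there are two ways to pair them. On path 1, C7-C4 forms and O3-C1 forms, giving `C[C:4]1=[C:1](C(F)(F)F)[O:3][S:5][CH2:7]1`. There the carbon with the trifluoromethyl group is bonded to O3. Path 2 swaps the pairing: C7-C1 forms and O3-C4 forms, giving `C[C:4]1=[C:1](C(F)(F)F)[CH2:7][S:5][O:3]1`. There the carbon with the methyl group is bonded to O3. Both products are rings of five atoms: C7, S5, O3, C4 and C1.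

The forecaster reasoned that the trifluoromethyl group would lower the empty orbital of the alkyne and place its largest coefficient on C4. It reasoned that a nucleophile adding at C4 would leave negative charge on C1, next to that group. The methyl group on C4 should be too mild a donor to reverse this. The forecaster thought, probably mistakenly, that C7 would be the soft, nucleophilic end of the chain (in a sulfine like this the nucleophilic end is usually taken to be the oxygen), and it thought that O3 would be less inclined to lead. Pairing C7 with C4 and O3 with C1 should then be the best match. The forecaster argued that path 2 would put C7 right next to the trifluoromethyl group, while the small O3 would meet that carbon on path 1. The forecaster expected that path 1 would have the lower barrier, and it guessed a definite size for the gap.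

The level is ωB97M-V/def2-TZVP//B3LYP-D3(BJ)/def2-SVP in the gas phase and the energies are given in electronic energy, unless something else is named; a barrier is counted from the separated molecules. Now the two barriers. The blind forecast that path 1 would have the lower barrier does not hold: the barrier in electronic energy above the separated molecules at ωB97M-V/def2-TZVP//B3LYP-D3(BJ)/def2-SVP in the gas phase on path 2, 17.6 kcal/mol, is lower than that on path 1, 23.1 kcal/mol. The blind forecast of 2.5 kcal/mol for the gap by which path 1 would lie below the other, both barriers taken in electronic energy above the separated molecules at ωB97M-V/def2-TZVP//B3LYP-D3(BJ)/def2-SVP in the gas phase, came out 8.0 kcal/mol too large.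

Next, what the two transition states look like. The bond orders are of Wiberg's kind, in the IAO basis, at B3LYP-D3(BJ)/def2-SVP. The reacting atoms form a ring of five atoms at both transition states. Take path 1: C7-C4 has covered 33% of the way to its product bond order at the transition state of path 1, and O3-C1 has covered 27% of the way to its product bond order. On path 2 the pairing differs: C7-C1 has covered 35% of the way to its product bond order at the transition state of path 2, and O3-C4 has covered 23% of the way to its product bond order.

Putting the two paths against each other, path 2 is favoured over path 1, of the paths computed. The barrier in electronic energy above the separated molecules at ωB97M-V/def2-TZVP//B3LYP-D3(BJ)/def2-SVP in the gas phase of path 2 lies 5.5 kcal/mol below that of path 1.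

What sets the two saddle points apart? Start with how far the new bonds have come: the mean share of their change in bond order that the two forming bonds have made at the transition state of path 1, 30%, and that at the transition state of path 2, 29%, are about the same. Then the balance between the two forming bonds: the synchronicity at the transition state of path 2, 0.79, is smaller than that at the transition state of path 1, 0.90. As for position on the path, the transition state is early in both paths. Products next: the reaction energy in electronic energy between the separate, relaxed molecules of the two sides at ωB97M-V/def2-TZVP//B3LYP-D3(BJ)/def2-SVP in the gas phase on path 2, -57.7 kcal/mol, is lower than that on path 1, -50.5 kcal/mol. A second pair of barriers for these notes: the barrier in electronic energy above the separated molecules at B3LYP-D3(BJ)/def2-SVP in the gas phase on path 2, 7.9 kcal/mol, is lower than that on path 1, 13.4 kcal/mol.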